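Start with the bonds at stake in `CC(C)/[N:2]=[CH:8]/[CH:5]=[CH:7]\[O:9][SiH:6](C)C>>CC(C)[N:2](/[CH:8]=[CH:5]\[CH:7]=[O:9])[SiH:6](C)C`. N2-Si6 forms. O9-Si6 breaks. The step drawn here, read from left to right, is a 1,5-shift of a silyl group from oxygen to nitrogen.

Read along the chain, N2, C8, C5, C7 and O9 are linked in a row, and the silicon, with its hydrogen and two methyl groups, starts on O9 and ends on N2, at the other end of that row. The isopropyl group stays on N2. The bonds in between change as well: C8-C5 rises to a double bond and C7-O9 rises to a double bond, while N2-C8 drops to a single bond and C5-C7 drops to a single bond. On the right, C7 is an aldehyde carbon and N2 has three single bonds.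

Anyone planning around this step wants to know a few things. How high is the climb from the left-hand structure? How much does that number depend on the level used? Does the reaction energy keep its sign from level to level?

The saddle point and the minima on both sides were optimised at B3LYP-D3(BJ)/def2-SVP in gas phase, and each other level is a single point on those same structures. Unless something else is named, an energy here is an electronic energy at B3LYP-D3(BJ)/def2-SVP in the gas phase, and a barrier is counted from the reactant at its lowest located minimum.

The step costs a barrier of 3.0 kcal/mol in electronic energy above the reactant at its lowest located minimum at B3LYP-D3(BJ)/def2-SVP in the gas phase. The first single point gives a barrier of 9.4 kcal/mol in electronic energy above the reactant at its lowest located minimum at B3LYP/def2-SVP//B3LYP-D3(BJ)/def2-SVP in the gas phase. The second single point gives a barrier of 4.1 kcal/mol in electronic energy above the reactant at its lowest located minimum at M06-2X/6-31G(d)//B3LYP-D3(BJ)/def2-SVP in the gas phase.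

Now the two ends of the step. For the left and right structures, the calculation has a reaction energy in electronic energy between the separate, relaxed molecules of the two sides at B3LYP-D3(BJ)/def2-SVP in the gas phase that comes to -1.7 kcal/mol. The first single point brings a reaction energy in electronic energy between the separate, relaxed molecules of the two sides at B3LYP/def2-SVP//B3LYP-D3(BJ)/def2-SVP in the gas phase that comes to 5.5 kcal/mol. The second brings a reaction energy in electronic energy between the separate, relaxed molecules of the two sides at M06-2X/6-31G(d)//B3LYP-D3(BJ)/def2-SVP in the gas phase that comes to 1.2 kcal/mol.

What remains is the size of each shift at the saddle point. At B3LYP-D3(BJ)/def2-SVP, in electronic energy, the D3(BJ) dispersion term lowers the barrier, counted from the reactant at its lowest located minimum, by 6.3 kcal/mol. And for the remaining level, set against B3LYP-D3(BJ)/def2-SVP, M06-2X/6-31G(d)//B3LYP-D3(BJ)/def2-SVP raises the barrier, counted from the reactant at its lowest located minimum, by 1.1 kcal/mol, both in electronic energy in the gas phase.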